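`C[C@@H:4]1[CH:5]=[C:9](c2ccccc2Cl)[CH2:3][C:8](=O)[O:2]1`

The bonds in question are C3-C8 and C4-O2 of the reaction `C[C@@H:4]1[CH:5]=[C:9](c2ccccc2Cl)[CH2:3][C:8](=O)[O:2]1>>C/[CH:4]=[CH:5]/[C:9](c1ccccc1Cl)=[CH2:3].O=[C:8]=[O:2]`. As drawn, from left to right, this step is a retro-hetero-Diels-Alder loss of carbon dioxide from a 3,6-dihydro-2-pyranone to a diene. The reactant is a six-membered ring of five carbons and one oxygen, made up of the atoms C4, C5, C9, C3, C8 and O2. C4 is a stereocentre: it carries a methyl group and one hydrogen and is bonded to the ring oxygen O2. C5 bears one hydrogen and is joined by a double bond to C9, which carries an ortho-chlorophenyl group. C3 is a methylene carbon between C9 and the carbonyl carbon C8, and C8 bears an exocyclic oxygen and forms the ester group with O2. None of the atoms carries a formal charge in any of the three species. In the step, C3-C8 breaks and C4-O2 breaks, and the one ring molecule becomes two open molecules. C8 departs with both of its oxygens as carbon dioxide, in which O2-C8 rises to a double bond. In the diene, C3-C9 rises to a double bond, with C3 as a methylene end. C5-C4 also rises to a double bond, and C9-C5 drops to a single bond. Across C5-C4 in the diene the methyl group and C9 are drawn trans. Every barrier here is an electronic energy at B3LYP-D3(BJ)/def2-SVP; as its zero a barrier has the reactant at its lowest located minimum; the geometries are those optimised in the gas phase, and a solvent model enters by single-point energies on them. This step's barrier stands at 32.5 kcal/mol in the gas phase and at 29.9 kcal/mol in a conductor-like polarizable continuum model of acetonitrile: the change of medium shifts the barrier by -2.6 kcal/mol. With 493 steps of this class counted, the median shift of the barrier is -2.4 kcal/mol; eight of ten lie between -4.2 kcal/mol and -0.8 kcal/mol; this step is one of the counted; it lies within that span. Where a further step of this class comes in, the barrier in the gas phase less 2.4 kcal/mol serves as the estimate of the one in the conductor-like model of acetonitrile, plus or minus 1.8 kcal/mol (so far does the span reach from its median); the margin is on the shift alone, not on how true the continuum model is; with 1.8 kcal/mol of margin on 2.4 kcal/mol, eight cases of ten share the sign of the shift, while its size runs from -4.2 kcal/mol to -0.8 kcal/mol. With this step's own numbers the rule reads 32.5 kcal/mol less 2.4 kcal/mol, or 30.1 kcal/mol; in the conductor-like model of acetonitrile the calculation finds 29.9 kcal/mol; the two lie 0.2 kcal/mol apart, inside the margin; the barrier in the gas phase, left as it is, lies 2.6 kcal/mol from the value computed in the conductor-like model of acetonitrile.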